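`C=[CH:7][N:9](C)[NH:6]N`

What has to happen before anything can be said about cost? Two bonds to hydrogen break, C7-H7 and N6-H6, and one new bond, H6-H7, forms. That, with the rise of N9-N6 to a double bond and the new formal charges on C7 and N9, is the whole bookkeeping of `C=[CH:7][N:9](C)[NH:6]N>>C=[C-:7]/[N+:9](C)=[N:6]\N.[H][H]`.

The reactant `C=[CH:7][N:9](C)[NH:6]N` carries H7 on the vinyl carbon C7 and H6 on the nitrogen N6. Between these two atoms stands N9, which also bears a methyl group. N6 holds a terminal amino group as well, and that group is drawn unchanged on both sides. The two hydrogens leave as `[H][H]`. What remains is `C=[C-:7]/[N+:9](C)=[N:6]\N`, drawn with a negative formal charge on C7, a positive formal charge on N9, and the N9-N6 bond as a double bond where the reactant has a single one.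

How do the two hydrogens meet? At the saddle point the reacting atoms C7, H7, H6, N6 and N9 form a ring of five atoms.

The structures give the bonds and the formal charges, but no energy. What must be fixed before a barrier means anything? The convention comes next: the level is B3LYP-D3(BJ)/def2-SVP in the gas phase and the energies are given in electronic energy, unless something else is named; a barrier is counted from the minimum at the reactant end of the path. The saddle point and the minima on both sides were optimised there, and every other level is a single point on those geometries.

How high is the climb at the geometry's own level? The calculation gives a barrier in electronic energy above the minimum at the reactant end of the path at B3LYP-D3(BJ)/def2-SVP in the gas phase that comes to 70.4 kcal/mol. And where does the path end? The calculation gives a reaction energy of 51.9 kcal/mol in electronic energy between the minima at the two ends of the path at B3LYP-D3(BJ)/def2-SVP in the gas phase.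

How much does the number move when the level changes? Take the closest name to begin with, the same one without its dispersion term. The calculation gives a barrier in electronic energy above the minimum at the reactant end of the path at B3LYP/def2-SVP//B3LYP-D3(BJ)/def2-SVP in the gas phase that comes to 71.8 kcal/mol. Set against the starting value, in electronic energy in the gas phase, the change from B3LYP-D3(BJ)/def2-SVP to B3LYP/def2-SVP//B3LYP-D3(BJ)/def2-SVP raises the barrier, counted from the minimum at the reactant end of the path, by 1.4 kcal/mol. For the end of the path the calculation gives a reaction energy of 51.4 kcal/mol in electronic energy between the minima at the two ends of the path at B3LYP/def2-SVP//B3LYP-D3(BJ)/def2-SVP in the gas phase.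

What of the two levels with the other basis set? For one of them the calculation gives a barrier in electronic energy above the minimum at the reactant end of the path at M06-2X/def2-TZVP//B3LYP-D3(BJ)/def2-SVP in the gas phase that comes to 78.6 kcal/mol. By the calculation, in electronic energy in the gas phase, the change from B3LYP-D3(BJ)/def2-SVP to M06-2X/def2-TZVP//B3LYP-D3(BJ)/def2-SVP raises the barrier, counted from the minimum at the reactant end of the path, by 8.2 kcal/mol. Its value for the whole step is a reaction energy of 56.3 kcal/mol in electronic energy between the minima at the two ends of the path at M06-2X/def2-TZVP//B3LYP-D3(BJ)/def2-SVP in the gas phase.

One level is left to ask about. Here the calculation gives a barrier in electronic energy above the minimum at the reactant end of the path at ωB97M-V/def2-TZVP//B3LYP-D3(BJ)/def2-SVP in the gas phase that comes to 77.7 kcal/mol, and beside it stands a reaction energy of 56.9 kcal/mol in electronic energy between the minima at the two ends of the path at ωB97M-V/def2-TZVP//B3LYP-D3(BJ)/def2-SVP in the gas phase. As for the distance from the geometry's own level, in electronic energy in the gas phase, the change from B3LYP-D3(BJ)/def2-SVP to ωB97M-V/def2-TZVP//B3LYP-D3(BJ)/def2-SVP raises the barrier, counted from the minimum at the reactant end of the path, by 7.2 kcal/mol.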